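The bonds to be made in `O=C1CC[N+:5](=[CH2:2])[N-:7]1.C[C:1]#[C:4]CC#N>>C[C:1]1=[C:4](CC#N)[CH2:2][N:5]2CCC(=O)[N:7]21` are C2-C4 and N7-C1, and as these form, C2-N5 drops to a single bond and C4-C1 drops from a triple to a double bond. One reactant is a five-membered ring that contains two adjacent nitrogen atoms, a carbonyl group and two methylene groups. In this ring N5 carries a formal positive charge, a ring methylene group and a double bond to the exocyclic carbon C2, which bears two hydrogens and no other group. N7 carries a formal negative charge and stands next to the carbonyl carbon. The other reactant is an open-chain nitrile with an internal triple bond: C1 bears a methyl group, and C4 bears a methylene group that carries the cyano group. The product holds a second five-membered ring. In it C2 is a methylene carbon between N5 and C4, C1 and C4 are the two doubly bonded carbons, and N5 and N7, both free of formal charge, are the two atoms shared with the carbonyl-bearing ring.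

30 reactions that we have computed ourselves make up a card (a summary in numbers, counted over reactions of one class) of this reaction's class: each is, as drawn, a 1,3-dipolar cycloaddition of an azomethine imine to an alkyne; all of them pair an azomethine imine with ethyne or a disubstituted alkyne. Measured from the separated molecules, every barrier here is an electronic energy at ωB97M-V/def2-TZVP//B3LYP-D3(BJ)/def2-SVP in the gas phase. With 11.4 kcal/mol as their median, eight of ten of the card's barriers fall between 8.5 kcal/mol and 13.8 kcal/mol. On its own members, one left out at a time, the card's estimate errs by 1.9 kcal/mol on the mean and stays within two kcal/mol for 53% of them. Left out in its turn, this reaction is given 11.5 kcal/mol. For this reaction the calculation gives a barrier of 8.5 kcal/mol. Of the card's barriers eight in ten fill a range, and this one lies at its lower edge, within 0.1 kcal/mol of that end. The estimate is 3.0 kcal/mol too high; this miss is larger than the card's mean error, 1.9 kcal/mol. At the saddle point, C2-C4 measures 2.11 Å to 2.28 Å in eight of ten of the card's reactions, 2.17 Å by the card's estimate and 2.14 Å in the calculation; N7-C1 measures 2.30 Å to 2.55 Å in eight of ten of the card's reactions, 2.40 Å by the card's estimate and 2.35 Å in the calculation.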